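Every bond survives this step, and the start and the end share one and the same connectivity: `[c:11]1([cH:9]nc([n:4][c:1]1-[c:2]1[cH:6]cc(c[c:8]1[Cl:5])Cl)NCCNc1ccc([N+](=O)[O-])c(n1)N)-[c:7]1[cH:10]cccn1`. The centre of the drawing is a pyrimidine ring. Its carbon C1 carries a dichlorophenyl ring through the bond C1-C2, and the adjacent carbon C11 carries a pyridine ring through the bond C11-C7. The carbon between the ring nitrogens carries an amino group, and from there an ethylene chain leads through a second amino group to an aminonitropyridine ring.

The path discussed in this answer comes from a calculation. Both geometries and energies were computed with OrbMol v2, which is a neural network potential. The part that moves is the bond C1-C2, which links the pyrimidine ring to the chlorinated ring. The motion is a turn around the bond between two aromatic rings, by way of the flat form. Next to the axis, C11 bears an aryl ring, N4 is bare, C8 bears a chlorine and C6 bears a hydrogen. A further chlorine sits on the aryl ring directly across from C2, on the line of the axis, and the pyridine ring presents C7 with its neighbours, the ring nitrogen and C10, towards the aryl ring. Going through the plane brings C11 past C6 and N4 past C8.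

The drawing leaves several questions open. How far does the aryl ring turn? How tight are the two contacts in the passage? Do the bond C1-C2 and the angle at C1 give way? Does the pyridine ring stay still while its neighbour turns? How high is the saddle point, and where does the end lie against the start?

The shape answers the first group of questions. The twist about C1-C2 moves from about 60° through 6° in the transition state to about 65°, and the torsion angle C11-C1-C2-C8 is 173° at the saddle. Where C11 passes C6, the nearest approach is C7···H6 at 2.16 Å, and where N4 passes C8, the nearest approach is N4···Cl5 at 2.84 Å. C1-C2 passes from 1.49 Å through 1.50 Å at the saddle point to 1.49 Å, and at the start the angle C11-C1-C2 is 120°, at the transition state 125°, at the end 122°. A turn about C11-C7 comes with the motion.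

The energies answer the last question. The potential was trained to match ωB97M-V with def2-TZVPD. The same calculation supplies every figure that follows. Energies are gas-phase electronic energy, measured from the starting form. The path climbs to a saddle point 10.8 kcal/mol above the start. The path started from one starting conformer. From there the aryl ring descends on the far side of the plane. The end lies at 0.1 kcal/mol against the start, which counts as level. This account covers one route through the plane, the route described above. A second flat form, C11 beside C8, was left out.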